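Bonds to make and break, read off `O=[S:2]1(=O)[CH2:1][CH:5]=[C:3](c2c(F)c(F)c(F)c(F)c2F)[CH2:7]1>>O=[S:2]=O.Fc1c(F)c(F)c([C:3]([CH:5]=[CH2:1])=[CH2:7])c(F)c1F`: C1-S2 and C7-S2 break, C1-C5 rises to a double bond, C3-C7 rises to a double bond, and C5-C3 drops to a single bond. As drawn, from left to right, this step is a cheletropic loss of sulfur dioxide from a 3-sulfolene to a diene.

The reactant, `O=[S:2]1(=O)[CH2:1][CH:5]=[C:3](c2c(F)c(F)c(F)c(F)c2F)[CH2:7]1`, is a five-membered ring of one sulfur and four carbons. Going round it: S2, C1, C5, C3, C7, and back to S2. S2 carries two oxygens, each doubly bonded, and its two ring bonds go to C1 and C7. Those two carbons are methylene groups, each with two hydrogens. The one ring double bond is C5-C3. C5 carries a single hydrogen. C3 carries the substituent of this step, a pentafluorophenyl group: a benzene ring with fluorine on all five of its free positions, joined to C3 through its one unfluorinated carbon. The two carbons that lose sulfur are different as drawn: C7 is next to the aryl-bearing carbon C3, and C1 is next to C5, the ring carbon with the hydrogen.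

Two molecules come out. One is sulfur dioxide, `O=[S:2]=O`: S2 now has its two oxygens and no carbon. The other is `[CH2:1]=[CH:5][C:3](=[CH2:7])c1c(F)c(F)c(F)c(F)c1F`, an open chain with no sulfur: the five-membered ring is gone, C1 and C7 are terminal methylene ends, and the pentafluorophenyl group stays on C3.

Counted from the reactant at its lowest located minimum: electronic energies, gas phase, geometries from B3LYP-D3(BJ)/def2-SVP throughout. Between M06-2X/def2-TZVP and ωB97M-V/def2-TZVP this step's barrier moves by +2.0 kcal/mol: from 32.5 kcal/mol to 34.5 kcal/mol. In its class, 477 steps computed alike, the same change comes to +2.1 kcal/mol in the median and to between +1.7 kcal/mol and +2.7 kcal/mol in eight of ten: this step lies inside that span. A next step of this class computed alike: its barrier at M06-2X/def2-TZVP plus the class's median, give or take 0.6 kcal/mol, is what to expect at ωB97M-V/def2-TZVP: it held in eight of ten or more of these steps. For this step the sum is 34.6 kcal/mol and the barrier at ωB97M-V/def2-TZVP 34.5 kcal/mol: 0.1 kcal/mol apart, within the allowance.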